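In `CO[C:1]1=[N:7][C@H:9](c2c(F)c(F)c(F)c(F)c2F)[CH2:6]1>>CO[C:1](/[N:7]=[CH:9]\c1c(F)c(F)c(F)c(F)c1F)=[CH2:6]`, the groups on the reacting atoms can be read straight from the drawing. C1 carries a methoxy group through its oxygen and is doubly bonded to N7. N7 bears no substituent: its two ring bonds are the double bond to C1 and the single bond to C9. C9 is the stereocentre of the reactant and carries one hydrogen and a pentafluorophenyl group, whose two ortho positions both hold fluorine. C6 is a methylene carbon with two hydrogens, joined to C9 and to C1. The reactant is a four-membered ring of three carbons and one nitrogen, with the methoxy group and the aryl group as its two substituents.

In the step, C6-C9 breaks, and the product is an open chain running from C6 through C1 and N7 to C9. C6-C1 rises to a double bond, and C6 becomes a terminal methylene end. C1-N7 drops to a single bond. N7-C9 rises to a double bond, and C9, now bearing its hydrogen and the aryl group on a doubly bonded carbon, is a stereocentre no longer.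

We have computed 46 reactions of this reaction's class ourselves and counted them into a card (a summary in numbers, counted over reactions of one class); as drawn, each of them is a four-electron ring opening of a 1-azetine; all of them start from a 1-azetine with a methoxy or phenyl group at position 2 and a group at position 4, or a 4-methyl-1-azetine with a second group at position 4; the card takes, of each reaction, the path that forms the new carbon-nitrogen double bond in the (Z) form. All energies here are electronic, at ωB97M-V/def2-TZVP//B3LYP-D3(BJ)/def2-SVP in the gas phase, and a barrier is measured from the minimum at the reactant end of the path. With 37.6 kcal/mol as their median, eight of ten of the card's barriers fall between 35.7 kcal/mol and 41.6 kcal/mol. As an estimate for a member left out, the median of the others has a mean absolute error of 1.8 kcal/mol; for 65% of the members it lies within two kcal/mol. The card's estimate for this reaction, made without it, comes to 37.6 kcal/mol. 43.1 kcal/mol is the barrier from this reaction's own calculation. The range of eight in ten of the card's barriers has this one over its upper end. The estimate came out 5.5 kcal/mol too low, a miss larger than the card's mean error of 1.8 kcal/mol. At the saddle point, C6-C9: between 2.15 Å and 2.19 Å in eight of ten of the card's reactions, 2.17 Å by the card's estimate, 2.21 Å in the calculation.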